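Every path here starts from the same two molecules, the diene `Br[C:7]([CH:9]=[CH2:8])=[CH2:3]` and the alkene `O=C/[CH:2]=[CH:4]/Cl`. What differs between the paths? In the diene, C3 and C8 are the two terminal carbons and C7 carries the bromine; in the alkene, C2 carries the aldehyde group and C4 the chlorine. Two pairings are open. The meta paths join C3 to C2 and C8 to C4, as in `Br[C:7]([CH:9]=[CH2:8])=[CH2:3].O=C/[CH:2]=[CH:4]/Cl>>O=C[C@@H:2]1[CH2:3][C:7](Br)=[CH:9][CH2:8][C@H:4]1Cl`. The para paths join C8 to C2 and C3 to C4, as in `Br[C:7]([CH:9]=[CH2:8])=[CH2:3].O=C/[CH:2]=[CH:4]/Cl>>O=C[C@@H:2]1[CH2:8][CH:9]=[C:7](Br)[CH2:3][C@H:4]1Cl`. Each pairing then goes by two names, exo and endo, which gives four paths: exo meta, exo para, endo meta and endo para. The remaining bonds change alike on all four: C9-C7 rises to a double bond, while C8-C9, C7-C3 and the bond between C2 and C4 each drop to a single bond. At every transition state the reacting atoms form a ring of six atoms, and in all four transition states the aldehyde carbonyl group is s-cis to the reacting double bond beside it.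

Three things are open. How far has each new bond come at each transition state? What is the barrier on each path? Can the calculation separate the paths at all?

A length says where two atoms stand; how far a bond has come takes a second measure, and here bond orders are Wiberg bond orders in the IAO basis, at B3LYP-D3(BJ)/def2-SVP. Begin with the exo meta path. Its optimised structure has lengths of 2.11 Å for C8-C4 and 2.43 Å for C3-C2 at the transition state of the exo meta path. What do those distances amount to in bond formation? C8-C4 has covered 42% of the way to its product bond order, and C3-C2 has covered 28% of the way to its product bond order.

The endo meta path shares this pairing, yet it has to be checked on its own. Its saddle point shows lengths of 2.11 Å for C8-C4 and 2.43 Å for C3-C2 at the transition state of the endo meta path. C8-C4 has covered 44% of the way to its product bond order, and C3-C2 has covered 27% of the way to its product bond order.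

Now the other pairing, with exo para to begin. The saddle point shows lengths of 2.53 Å for C8-C2 and 2.06 Å for C3-C4 at the transition state of the exo para path. C8-C2 has covered 24% of the way to its product bond order, and C3-C4 has covered 45% of the way to its product bond order.

Endo para remains. Its optimised structure has lengths of 2.50 Å for C8-C2 and 2.09 Å for C3-C4 at the transition state of the endo para path. C8-C2 has covered 24% of the way to its product bond order, and C3-C4 has covered 45% of the way to its product bond order.

Distances and bond orders leave the energy open. What barrier does each path have? Barriers are counted from the separated molecules; unless something else is named they are given in electronic energy, in the gas phase, at ωB97M-V/def2-TZVP//B3LYP-D3(BJ)/def2-SVP. Side by side, in rising order of the barrier in electronic energy above the separated molecules at ωB97M-V/def2-TZVP//B3LYP-D3(BJ)/def2-SVP in the gas phase: the endo meta path, 18.0 kcal/mol, and the endo para path, 18.4 kcal/mol, and the exo para path, 18.6 kcal/mol, and the exo meta path, 19.0 kcal/mol, about the same.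

Can the two endo paths be told apart? The barrier in electronic energy above the separated molecules at ωB97M-V/def2-TZVP//B3LYP-D3(BJ)/def2-SVP in the gas phase of the endo para path and that of the endo meta path lie 0.4 kcal/mol apart, which counts as about the same. The endo meta path and the endo para path lie too close to name a winner. The same question goes to the two meta paths, and then to endo meta against exo para. The barrier in electronic energy above the separated molecules at ωB97M-V/def2-TZVP//B3LYP-D3(BJ)/def2-SVP in the gas phase of the endo meta path and that of the exo meta path lie 0.9 kcal/mol apart, which counts as about the same. The barrier in electronic energy above the separated molecules at ωB97M-V/def2-TZVP//B3LYP-D3(BJ)/def2-SVP in the gas phase of the exo para path and that of the endo meta path lie 0.6 kcal/mol apart, which counts as about the same.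

What, then, separates the transition states in shape? Take the meta pairing: C3-C2 at the transition state of the exo meta path, 2.43 Å, is longer than C8-C4, 2.11 Å, and C3-C2 at the transition state of the endo meta path, 2.43 Å, is longer than C8-C4, 2.11 Å. Take the para pairing: C8-C2 at the transition state of the exo para path, 2.53 Å, is longer than C3-C4, 2.06 Å, and C8-C2 at the transition state of the endo para path, 2.50 Å, is longer than C3-C4, 2.09 Å.

Do the bond orders tell the same story for each pairing? At the transition state of the endo meta path, C3-C2 is less advanced than C8-C4. C3-C4 is further along than C8-C2 at the transition state of the exo para path, and C3-C4 is further along than C8-C2 at the transition state of the endo para path.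

Where do the four saddle points stand on the way from the two molecules to the ring? The transition state is early in all four paths.

One question is left: do the products differ in energy? In rising order of the reaction energy in electronic energy between the separate, relaxed molecules of the two sides at ωB97M-V/def2-TZVP//B3LYP-D3(BJ)/def2-SVP in the gas phase: the endo meta path, -48.5 kcal/mol, and the exo meta path, -48.5 kcal/mol, and the exo para path, -48.4 kcal/mol, about the same; the endo para path, -47.1 kcal/mol.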